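The question is which bonds change in the step `COC(=O)[C:6]1=[CH:7][C@H:8]2[C@H](C)[C@@H](OC)[C@@H:9]1[O:1][C:2]2=O>>COC(=O)[C:6]1=[CH:9][C@H](OC)[C@@H](C)[CH:8]=[CH:7]1.O=[C:2]=[O:1]`, what barrier it has in two kinds of calculation, and what is to be allowed for on a next step of its class. In the reactant, C9 bears one hydrogen and the oxygen O1, and the carbon next to it bears a methoxy group. C8 bears one hydrogen and the carbonyl carbon C2, and the carbon next to it bears a methyl group. These two substituted carbons are bonded to each other. C6 bears the ester group and is joined by a double bond to C7, which bears one hydrogen. As drawn, from left to right, this step is a retro-Diels-Alder loss of carbon dioxide from the bicyclic adduct of a 2-pyrone and an alkene. The reactant holds a six-membered carbon ring made up of C6, C7, C8, the two substituted carbons and C9. C8 and C9 are its bridgeheads, spanned by the two-atom bridge of C2 and O1, and C2 also bears a carbonyl oxygen. Two bonds break, C8-C2 and C9-O1. The bridge leaves as the small molecule `O=[C:2]=[O:1]`, in which O1-C2 rises to a double bond. In the ring, C7-C6 drops to a single bond, and C8-C7 and C6-C9 each rise to a double bond. The ring of `COC(=O)[C:6]1=[CH:9][C@H](OC)[C@@H](C)[CH:8]=[CH:7]1` is a conjugated diene: C8 and C9 are now alkene carbons bearing one hydrogen each, and C6 bears the ester group on its double bond to C9. Both barriers are electronic energies in the gas phase, counted from the reactant at its lowest located minimum, on geometries from B3LYP-D3(BJ)/def2-SVP. This step's barrier reads 34.1 kcal/mol at B3LYP-D3(BJ)/def2-SVP and 40.2 kcal/mol at ωB97M-V/def2-TZVP, a move by +6.1 kcal/mol. The class's own record, 244 steps computed alike: a median move of +6.9 kcal/mol, eight of ten from +6.3 kcal/mol to +7.3 kcal/mol: this step lies under the lower end of that span. What carries over to a next step computed alike is the barrier at B3LYP-D3(BJ)/def2-SVP plus the class's median, with an allowance of 0.6 kcal/mol, as an estimate of the barrier at ωB97M-V/def2-TZVP: in the class itself that held for eight of ten or more of the steps. With nothing added this step's barriers at B3LYP-D3(BJ)/def2-SVP and at ωB97M-V/def2-TZVP lie 6.1 kcal/mol apart; with the median added the sum reads 41.0 kcal/mol and misses by 0.8 kcal/mol: outside the allowance. The 244 steps counted include this step.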